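On the board we have an open chain: an imine end, a carbon with an amino group, then a tertiary alcohol carbon that carries a methyl and an acetyl group. The whole step reads `[H]/[N:1]=[CH:7]/C(N)[C:3](C)([OH:6])[C:5](C)=O>>C[C:5](=O)[CH:7](C(N)[C:3](C)=[O:6])[NH2:1]`. As drawn, the acetyl group leaves the alcohol carbon for the imine carbon, and the hydroxyl hydrogen ends up on the imine nitrogen: C7-C5 forms, N1-H6 forms, C3-C5 breaks, O6-H6 breaks.

The IAO charges on the named atoms, at B3LYP-D3(BJ)/def2-SVP, in e, each at the reactant end of the path, at the transition state and at the product end: C5 0.37, 0.23, 0.38; C3 0.18, 0.26, 0.38; O6 -0.57, -0.56, -0.42; H6 0.33, 0.29, 0.24; N1 -0.43, -0.38, -0.56; C7 0.07, 0.07, -0.04.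

C5 is the carbonyl carbon of the travelling acetyl group, with its own methyl and its own oxygen still attached, and of the three places it is at the transition state that C5 is most negative: by 0.14 e against the reactant end of the path, by 0.15 e against the product end. Signs left aside, there is less charge on the named atoms at the transition state than at the reactant end of the path or at the product end.

Bond by bond, the Wiberg order (IAO basis, at B3LYP-D3(BJ)/def2-SVP) at the reactant end of the path, the transition state, the product end: C7-C5 0.00, 0.23, 0.94; N1-H6 0.10, 0.73, 0.90; C3-C5 0.92, 0.42, 0.00; O6-H6 0.77, 0.16, 0.02; C3-O6 0.97, 1.41, 1.85; C7-N1 1.95, 1.49, 1.03.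

O6-H6 is the hydroxyl bond on the tertiary carbon, C7-C5 the link from the imine carbon to the acetyl group, and we see that at the transition state O6-H6, which breaks, has gone through 81% of its change in bond order, the most among the bonds that form or break, and C7-C5, which forms, through 24%, the least. The reacting atoms close a ring of six at the saddle point. The transition state has a single imaginary frequency of 587i cm-1; of the stretching of the four forming and breaking bonds in that mode O6-H6 makes up the largest share, 43%.

C5 is the one heavy atom on our board where two of these bonds meet, the old one to C3 and the new one to C7. Reactant end of the path, transition state, product end: in that order, the sum of the Wiberg orders of the changing bonds that end at one atom: C5 (C7-C5 and C3-C5): 0.92, 0.65, 0.94, the transition state's the lowest of the three. Where a labelled atom with two or more changing bonds is more negative at the transition state than at either end of the path, the sum of these bonds' orders is lowest at the transition state, by 0.10 or more against both ends, in 95 of every 100 such atoms in the steps computed for this set as this one was, neither lowest nor highest by that much in 5, and highest in 0; C5 belongs to the 95 with the lowest sum at the transition state.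

For the passage of the acetyl group and the hydrogen H6 through that ring, the calculation gives a barrier of 56.2 kcal/mol in electronic energy above the minimum at the reactant end of the path at ωB97M-V/def2-TZVP//B3LYP-D3(BJ)/def2-SVP in the gas phase.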